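How high a barrier separates the two sides of `C1[N:4](CCN(C1)c1nc(nc(C(C)(C)C)c1)N)CCN(C)C.C[CH2:2][Br:3]>>C1[N+:4](CCN(C)C)(CCN(c2nc(N)nc(C(C)(C)C)c2)C1)[CH2:2]C.[Br-:3]`? As drawn, the step is a halide displacement at carbon by a tertiary amine.

Read from the structures, one bond forms, N4-C2, and one breaks, C2-Br3. N4 is a ring nitrogen of the substrate and bears the two-carbon chain that carries the dimethylamino group. In the product N4 holds four carbon substituents and a formal positive charge, and bromide appears as the anion. The ring is six-membered, and its other nitrogen bears a pyrimidine ring with an amino group and a tert-butyl group. C2 is the methylene carbon of the bromoethane, with a methyl group as its one carbon neighbour and Br3 on it. Neither the dimethylamino nitrogen nor the pyrimidine ring holds a changing bond in this step.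

What do the two bonds look like at the transition state, and how far has each changed there? In what follows, bond orders (Wiberg) and charges stem from GFN2-xTB. On the two sides of the step, the calculation yields a C2-Br3 separation of 1.96 Å at the path's reactant end and N4-C2 measuring 1.52 Å at the product end. The optimised saddle point shows an N4-C2 distance of 2.06 Å and C2-Br3 at 2.52 Å in the transition state. Its bonding comes out as an N4-C2 bond order of 0.31 beside a C2-Br3 bond order of 0.55.

Which partner gives electrons to the other? The substrate has given up charge at the transition state, and the bromoethane has taken up charge at the saddle point.

Now the energy. The source of coordinates and energies is a neural network potential, OrbMol v2. Here the scale is gas-phase electronic energy, from the partners' complex, if nothing else is said. The step carries a barrier that comes to 35.0 kcal/mol. The path was traced from one starting conformer. The potential was fitted to ωB97M-V in def2-TZVPD.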